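Look at the starting molecule, `[H]/N=[CH:5]\[C@@H:8](N)[C@H:3](C)[CH:6]=O`, and see what sits where. C8 carries an amino group and is joined to C5, the carbon of the imine group. Next to it, C3 carries a methyl group and is joined to C6, the carbon of the aldehyde group. C8 and C3 are bonded to each other, so the four labelled carbons make a chain running C5, C8, C3, C6.

Now read the products, `C/[CH:3]=[CH:8]/N` and `[H]/N=[CH:5]\[CH:6]=O`. What has to happen? C8-C5 breaks and C3-C6 breaks, which frees the two end carbons from the middle pair. C6-C5 forms, joining the imine carbon to the aldehyde carbon in one fragment. C8-C3 rises to a double bond, and the amino and methyl groups stay on its two ends. At the saddle point the four reacting atoms form a ring of four atoms. You can write the whole step as `[H]/N=[CH:5]\[C@@H:8](N)[C@H:3](C)[CH:6]=O>>C/[CH:3]=[CH:8]/N.[H]/N=[CH:5]\[CH:6]=O`.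

Before any energy you need the convention: the level is B3LYP-D3(BJ)/def2-SVP in the gas phase and the energies are given in electronic energy, unless something else is named; a barrier is counted from the minimum at the reactant end of the path. The saddle point and the minima on both sides were optimised there, and each further level is a single point on those structures.

How high is the climb, and how much does the number move when the level changes? For the climb, with the saddle point and the minima on both sides kept as optimised at B3LYP-D3(BJ)/def2-SVP, the barrier in electronic energy above the minimum at the reactant end of the path in the gas phase comes to 56.1 kcal/mol at B3LYP-D3(BJ)/def2-SVP, 56.2 kcal/mol at B3LYP/def2-SVP and 59.8 kcal/mol at M06-2X/def2-TZVP.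

What about the two ends of the path? The calculation gives a reaction energy of 14.2 kcal/mol in electronic energy between the minima at the two ends of the path at B3LYP-D3(BJ)/def2-SVP in the gas phase. Leaving out the dispersion term, it gives a reaction energy of 13.4 kcal/mol in electronic energy between the minima at the two ends of the path at B3LYP/def2-SVP//B3LYP-D3(BJ)/def2-SVP in the gas phase. The third level in the series yields a reaction energy of 17.2 kcal/mol in electronic energy between the minima at the two ends of the path at M06-2X/def2-TZVP//B3LYP-D3(BJ)/def2-SVP in the gas phase.

Now the shifts of the barrier, in the same order. What does the dispersion term do? The calculation finds that at B3LYP-D3(BJ)/def2-SVP, in electronic energy, the D3(BJ) dispersion term moves the barrier, counted from the minimum at the reactant end of the path, by 0.0 kcal/mol, which counts as about the same. And the step to the third level? Here the calculation finds that in electronic energy in the gas phase, the change from B3LYP-D3(BJ)/def2-SVP to M06-2X/def2-TZVP//B3LYP-D3(BJ)/def2-SVP raises the barrier, counted from the minimum at the reactant end of the path, by 3.7 kcal/mol.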